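`[CH:4]#[N+:5][CH2-:9].CC(=O)O[CH:3]=[C:2](C)C>>CC(=O)O[C@@H:3]1[CH2:9][N:5]=[CH:4][C:2]1(C)C`

`[CH:4]#[N+:5][CH2-:9].COC(=O)[CH:3]=[C:2](C)C>>COC(=O)[C@@H:3]1[CH2:9][N:5]=[CH:4][C:2]1(C)C`

Read from left to right, both reactions drawn here are of one class: each is a 1,3-dipolar cycloaddition of a nitrile ylide to an alkene.

Same in both: the nitrile ylide `[CH:4]#[N+:5][CH2-:9]`, and an alkene with two methyl groups on C2 and one hydrogen on C3. The ylide is a three-atom chain, C4, N5, C9. C4 is a carbon with one hydrogen, triple-bonded to N5, which carries the positive charge, and C9 is a methylene end with the negative charge. Two new bonds form, C4-C2 and C9-C3, so each end carbon of the ylide attaches to one alkene carbon. No bond breaks as drawn; the C2-C3 double bond drops to a single bond. The carbon-nitrogen triple bond of the ylide ends up as a double bond in the product.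

The one group that changes sits on C3, an atom that takes up a new bond. The acetoxy member has an acetoxy group there, joined to C3 through its single-bonded oxygen. The methoxycarbonyl member has a methoxycarbonyl group there, joined to C3 through its carbonyl carbon. Each product is a five-membered ring of C2, C3, C9, N5 and C4, with C2 holding both methyl groups and C3 holding the varied group and a hydrogen.

The level B3LYP-D3(BJ)/def2-SVP and the gas phase apply to every barrier here; at 1.0 kcal/mol or less a gap counts as too close to call; the zero of both barriers is the separated molecules; both kinds of energy are computed on one set of geometries, optimised at B3LYP-D3(BJ)/def2-SVP, with the harmonic frequencies from there; for the free energies every molecule counts as an ideal gas at 1 atm and 298.15 K; two freely moving molecules have become one body at the saddle point, which trades translation and rotation for vibration, and the free energy counts this trade where the electronic energy does not.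

For the acetoxy member the barrier in electronic energy is 8.0 kcal/mol, for the methoxycarbonyl member it is 2.7 kcal/mol; the gap is 5.3 kcal/mol, and the lower barrier is the methoxycarbonyl member's.

In free energy, the acetoxy member has a barrier of 21.3 kcal/mol and the methoxycarbonyl member one of 16.2 kcal/mol, a gap of 5.1 kcal/mol with the methoxycarbonyl member as the lower.

Going from electronic energy to free energy, the barrier of the acetoxy member moves by +13.3 kcal/mol, that of the methoxycarbonyl member by +13.5 kcal/mol; taken as the methoxycarbonyl member's barrier less the acetoxy member's, the gap is -5.3 kcal/mol in electronic energy and -5.1 kcal/mol in free energy, a move of 0.2 kcal/mol.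

With 84 pairs of 96 reactions of this class counted, a gap moves by 0.3 kcal/mol in the median where a barrier moves by 13.1 kcal/mol (sizes alone), and by 0.7 kcal/mol or less in eight pairs of ten; 57 of the pairs have a gap that is called in electronic energy: in free energy the order is kept in 55 of these, turned round in none and too close to call in 2; this pair is one of those counted.

Should a further pair of this class come up, the gap in electronic energy stands for the gap in free energy, give or take 0.7 kcal/mol in eight cases of ten; against a gap's 0.3 kcal/mol, a barrier's own median move is 13.1 kcal/mol: twice as much or more; none of these numbers says how accurate the harmonic treatment is.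

This pair's gap moves by 0.2 kcal/mol, within the allowance of 0.7 kcal/mol; the pair's order holds: the methoxycarbonyl member has the lower barrier in electronic energy and in free energy.

How often such an estimate holds was counted on some computed cases of the class; for further cases it may hold less often.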